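At the reactant end of the path stand two molecules, `CCC(C)=[N+]=[N-]` and `C#CCC(=O)OCC`. Written with labels on the reacting atoms, the reaction is `CC[C:4](C)=[N+:7]=[N-:5].CCOC(=O)C[C:2]#[CH:6]>>CCOC(=O)C[C:2]1=[CH:6][N:5]=[N:7][C@@:4]1(C)CC`. As drawn, from left to right, this step is a 1,3-dipolar cycloaddition of a diazo compound to an alkyne. In the diazo compound, C4 carries a methyl group and an ethyl group and is joined by a double bond to N7, which bears the formal positive charge. N7 is joined in turn by a double bond to the terminal nitrogen N5, which bears the formal negative charge. The alkyne has a triple bond between C2 and C6: C6 is the terminal carbon and carries a hydrogen, while C2 carries a methylene group that links it to the ethyl ester group.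

The drawn product `CCOC(=O)C[C:2]1=[CH:6][N:5]=[N:7][C@@:4]1(C)CC` contains a ring of five atoms: C4, C2, C6, N5 and N7. Two bonds form to make this ring, C4-C2 and N5-C6. They join the ends of the carbon-nitrogen-nitrogen unit to the two alkyne carbons: C4 to the inner carbon C2, N5 to the terminal carbon C6. Three ring bonds, C2-C6, N7-N5 and C4-N7, are already present in the reactants. C4-N7 drops to a single bond. C2-C6, a triple bond in the alkyne, is drawn as a double bond in the ring, and N7-N5 is drawn double on both sides. The formal charges on N7 and N5 are absent from the drawn product.

From here on, the level is B3LYP-D3(BJ)/def2-SVP in the gas phase, the energies are given in electronic energy and a barrier is counted from the complex of the two partners, unless something else is named. In the same way, by bond order is meant the Wiberg bond order in the IAO basis. Along the path, the atoms to look at are the pairs that end up bonded, C4 with C2 and N5 with C6. The point at 25% of the stretch of the path in which the bonds change has an electronic energy at B3LYP-D3(BJ)/def2-SVP in the gas phase of 14.9 kcal/mol above the complex of the two partners, with 2.40 Å for C4-C2 (bond order 0.20), 2.35 Å for N5-C6 (0.20).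

Where does the transition state lie on this stretch? The transition state comes at 31% of the stretch of the path in which the bonds change. How high does it stand? The calculation gives a 15.4 kcal/mol barrier above the complex of the two partners, in electronic energy at B3LYP-D3(BJ)/def2-SVP in the gas phase. Beside it stands a 16.9 kcal/mol barrier above the complex of the two partners, in electronic energy at ωB97M-V/def2-TZVP//B3LYP-D3(BJ)/def2-SVP in the gas phase. How far have the two forming bonds come at this saddle point? At the transition state the two forming bonds stand, on average, at 25% of their change in bond order; under 40% counts as early and over 60% as late, so it is early; the per cent of the stretch measures something else, the place on the way. The path runs in one stage.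

The next place to look is again the pair C4 and C2, with N5 and C6 beside it. The point at 51% of the stretch of the path in which the bonds change has an electronic energy at B3LYP-D3(BJ)/def2-SVP in the gas phase of 8.3 kcal/mol above the complex of the two partners, with 2.08 Å for C4-C2 (bond order 0.56), 2.09 Å for N5-C6 (0.52). At 51% of that stretch the path is not yet at its end: the energy there lies 59.9 kcal/mol above the minimum at the product end of the path. The step has a reaction energy of -51.6 kcal/mol between the minima at the two ends of the path, in electronic energy at B3LYP-D3(BJ)/def2-SVP in the gas phase.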